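Exam question: for `CC(=O)O[C:8]([CH:7]=[CH2:9])=[CH2:5].CCOC(=O)[C:3]#[CH:2]>>CCOC(=O)[C:3]1=[CH:2][CH2:9][CH:7]=[C:8](OC(C)=O)[CH2:5]1`, how high is the barrier, and how far does that number differ from one level of theory to the next when the saddle point is optimised at one level alone?

Two bonds have to be made, C9-C2 and C5-C3. Neither partner has to give up a bond entirely. C9-C7 drops to a single bond and C8-C5 drops to a single bond, while C7-C8 rises to a double bond. C2-C3 goes from a triple to a double bond. The acetate group stays on C8 and the ethyl ester group stays on C3. At the saddle point the reacting atoms form a ring of six atoms.

As drawn, from left to right, this step is a Diels-Alder reaction with an alkyne as the dienophile. Turning an acyl group about its bond to the alkyne carbon can give more than one saddle point, and only one of them is given here, so its barrier is not shown to be the lowest; in a check of twelve reactions of ester and ketone alkynes (b3lyp-d3bj with def2-svp, three starts each, one group turned) two or three were found, the next about as high as the lowest on ten.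

The saddle point and the minima on both sides were optimised at B3LYP-D3(BJ)/def2-SVP, and every other level named below is a single point on those structures. Two questions stand open. How high is the barrier at the geometry's own level, and what is the reaction energy there? How far do those two numbers shift at the other levels?

The level is B3LYP-D3(BJ)/def2-SVP in the gas phase, the energies are given in electronic energy and a barrier is counted from the separated molecules, unless something else is named. For the step as drawn, the calculation gives an 11.6 kcal/mol barrier at B3LYP-D3(BJ)/def2-SVP in the gas phase, in electronic energy, above the separated molecules. The reaction as a whole comes out with a -75.0 kcal/mol reaction energy at B3LYP-D3(BJ)/def2-SVP in the gas phase, in electronic energy, between the separate, relaxed molecules of the two sides.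

The other levels go in the order of their names, one functional after another and one basis set after another. The basis set stays for the first single point. Its result for the step is a 21.1 kcal/mol barrier at B3LYP/def2-SVP//B3LYP-D3(BJ)/def2-SVP in the gas phase, in electronic energy, above the separated molecules. For the whole reaction it yields a -68.1 kcal/mol reaction energy at B3LYP/def2-SVP//B3LYP-D3(BJ)/def2-SVP in the gas phase, in electronic energy, between the separate, relaxed molecules of the two sides. From B3LYP-D3(BJ)/def2-SVP to B3LYP/def2-SVP//B3LYP-D3(BJ)/def2-SVP the barrier, counted from the separated molecules, rises by 9.5 kcal/mol; both barriers are in electronic energy in the gas phase.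

Another basis set comes in next. This single point returns a 10.7 kcal/mol barrier at B3LYP-D3(BJ)/6-31G(d)//B3LYP-D3(BJ)/def2-SVP in the gas phase, in electronic energy, above the separated molecules. Its counterpart for the whole reaction is a -75.7 kcal/mol reaction energy at B3LYP-D3(BJ)/6-31G(d)//B3LYP-D3(BJ)/def2-SVP in the gas phase, in electronic energy, between the separate, relaxed molecules of the two sides. From B3LYP-D3(BJ)/def2-SVP to B3LYP-D3(BJ)/6-31G(d)//B3LYP-D3(BJ)/def2-SVP the barrier, counted from the separated molecules, moves by 0.9 kcal/mol: the two values count as about the same; both barriers are in electronic energy in the gas phase.

A different functional enters now, on the basis set of the geometry. The step now carries a 10.2 kcal/mol barrier at PBE0-D3(BJ)/def2-SVP//B3LYP-D3(BJ)/def2-SVP in the gas phase, in electronic energy, above the separated molecules. The reaction carries a -85.4 kcal/mol reaction energy at PBE0-D3(BJ)/def2-SVP//B3LYP-D3(BJ)/def2-SVP in the gas phase, in electronic energy, between the separate, relaxed molecules of the two sides. From B3LYP-D3(BJ)/def2-SVP to PBE0-D3(BJ)/def2-SVP//B3LYP-D3(BJ)/def2-SVP the barrier, counted from the separated molecules, falls by 1.4 kcal/mol; both barriers are in electronic energy in the gas phase.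

That functional then meets another basis set. The calculation arrives at a 12.6 kcal/mol barrier at PBE0-D3(BJ)/def2-TZVP//B3LYP-D3(BJ)/def2-SVP in the gas phase, in electronic energy, above the separated molecules. For the reaction there stands a -78.8 kcal/mol reaction energy at PBE0-D3(BJ)/def2-TZVP//B3LYP-D3(BJ)/def2-SVP in the gas phase, in electronic energy, between the separate, relaxed molecules of the two sides. From B3LYP-D3(BJ)/def2-SVP to PBE0-D3(BJ)/def2-TZVP//B3LYP-D3(BJ)/def2-SVP the barrier, counted from the separated molecules, moves by 1.0 kcal/mol: the two values count as about the same; both barriers are in electronic energy in the gas phase.

The last single point brings one more functional, on the basis set of the geometry again. Here the step has a 16.4 kcal/mol barrier at ωB97X-D/def2-SVP//B3LYP-D3(BJ)/def2-SVP in the gas phase, in electronic energy, above the separated molecules. The reaction has a -81.2 kcal/mol reaction energy at ωB97X-D/def2-SVP//B3LYP-D3(BJ)/def2-SVP in the gas phase, in electronic energy, between the separate, relaxed molecules of the two sides. From B3LYP-D3(BJ)/def2-SVP to ωB97X-D/def2-SVP//B3LYP-D3(BJ)/def2-SVP the barrier, counted from the separated molecules, rises by 4.8 kcal/mol; both barriers are in electronic energy in the gas phase. Outside that comparison, ωB97M-V/def2-TZVP, which benchmarks usually find more accurate, gives this step a barrier of 18.4 kcal/mol and a reaction energy of -73.1 kcal/mol on the same geometries.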